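`F/[CH:6]=[CH:3]/[CH:8]=[CH2:7].O=C1C=CC(=O)[CH:1]=[C:10]1Br`
`F/[CH:6]=[CH:3]/[CH:8]=[CH2:7].O=C1C=C(Br)C(=O)[CH:9]=[CH:5]1`

Draw the two molecules side by side and look for the ring of six atoms in which the bonds change: C6, C3, C8 and C7 of the diene `[CH2:7]=[CH:8]/[CH:3]=[CH:6]/F`, plus two neighbouring carbons of `O=C1C=CC(=O)C(Br)=C1`. The fluorine sits on C6, and C7 is the methylene end. Two new bonds form, one from C7 and one from C6. Inside the diene, C8-C3 rises to a double bond, while C7-C8 and C3-C6 drop to single bonds, as does the reacting double bond of the other molecule.

The other molecule offers two carbon-carbon double bonds in its ring. C1 and C10 share one of them, with the bromine on C10; C9 and C5 share the other, and each of those two carbons carries a hydrogen. A chemist planning this reaction faces three choices. Which double bond takes part? Which end of the diene goes to which carbon? Is the approach endo or exo? Those choices give eight paths. Written out for path 7, the reaction is `F/[CH:6]=[CH:3]/[CH:8]=[CH2:7].O=C1C=CC(=O)[CH:1]=[C:10]1Br>>O=C1C=CC(=O)[C@@H:1]2[CH2:7][CH:8]=[CH:3][C@H:6](F)[C@:10]12Br`, and its product is `O=C1C=CC(=O)[C@@]2(Br)[C@@H](F)C=CC[C@@H]12`.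

By bond order is meant the Wiberg bond order in the IAO basis, at B3LYP-D3(BJ)/def2-SVP. How far have the two new bonds come at each transition state? The transition state is early in all eight paths.

Start at C1 and C10 with the endo path 7, where C7 goes to C1 and C6 goes to C10: it shows lengths of 1.99 Å for C7-C1 and 2.57 Å for C6-C10 at the transition state of path 7, and there the two forming bonds have made 34% of their change in bond order on average. Over on C9 and C5, the exo path 4 joins C7 to C9 and C6 to C5, with lengths of 2.21 Å for C7-C9 and 2.29 Å for C6-C5 at the transition state of path 4, and there the two forming bonds have made 34% of their change in bond order on average. Its endo partner, path 3, makes the same two bonds and has lengths of 2.18 Å for C7-C9 and 2.28 Å for C6-C5 at the transition state of path 3, and there the two forming bonds have made 34% of their change in bond order on average. Back at the double bond with the bromine, the exo path 6 sends C7 to C10 and C6 to C1, with lengths of 2.25 Å for C7-C10 and 2.23 Å for C6-C1 at the transition state of path 6, and there the two forming bonds have made 35% of their change in bond order on average. Path 5 is its endo partner and shows lengths of 2.26 Å for C7-C10 and 2.16 Å for C6-C1 at the transition state of path 5, and there the two forming bonds have made 36% of their change in bond order on average. Path 1 returns to C9 and C5 in the other orientation, endo, joining C7 to C5 and C6 to C9, with lengths of 2.14 Å for C7-C5 and 2.32 Å for C6-C9 at the transition state of path 1, and there the two forming bonds have made 34% of their change in bond order on average. Path 2 is the exo partner and has lengths of 2.18 Å for C7-C5 and 2.33 Å for C6-C9 at the transition state of path 2, and there the two forming bonds have made 34% of their change in bond order on average. Path 8 is the exo partner of path 7, with lengths of 2.09 Å for C7-C1 and 2.42 Å for C6-C10 at the transition state of path 8, and there the two forming bonds have made 36% of their change in bond order on average.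

Now for the height of each barrier. Unless something else is named, an energy here is an electronic energy at ωB97M-V/def2-TZVP on geometries from B3LYP-D3(BJ)/def2-SVP in the gas phase, and a barrier is counted from the separated molecules. The calculation places the eight paths in rising order of the barrier in electronic energy above the separated molecules at ωB97M-V/def2-TZVP//B3LYP-D3(BJ)/def2-SVP in the gas phase: path 1, 13.2 kcal/mol, and path 3, 13.3 kcal/mol, and path 7, 13.8 kcal/mol, about the same; path 5, 15.2 kcal/mol; path 2, 16.5 kcal/mol, and path 4, 16.6 kcal/mol, and path 8, 17.0 kcal/mol, about the same; path 6, 18.3 kcal/mol. Across all of them it finds a range of 5.1 kcal/mol between the lowest and the highest value of the barrier in electronic energy above the separated molecules at ωB97M-V/def2-TZVP//B3LYP-D3(BJ)/def2-SVP in the gas phase in the series.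

Does anything separate path 1 from path 3? The barrier in electronic energy above the separated molecules at ωB97M-V/def2-TZVP//B3LYP-D3(BJ)/def2-SVP in the gas phase of path 1 and that of path 3 lie 0.1 kcal/mol apart, which counts as about the same, and path 1 and path 3 lie too close to name a winner. Set beside its exo partner, the barrier in electronic energy above the separated molecules at ωB97M-V/def2-TZVP//B3LYP-D3(BJ)/def2-SVP in the gas phase of path 2 lies 3.3 kcal/mol above that of path 1.

Which new bond has come further in each transition state? On the double bond with the bromine, C7-C1 is further along than C6-C10 at the transition state of path 7, and path 7 has a synchronicity of 0.59 at the transition state of path 7. Its exo partner tells a related story: at the transition state of path 8, C6-C10 is less advanced than C7-C1, with a synchronicity of 0.75 at the transition state of path 8. With the other orientation on that double bond, C6-C1 and C7-C10 are about equally far along at the transition state of path 6, and path 6 has a synchronicity of 0.98 at the transition state of path 6. On the double bond between C9 and C5, C7-C9 and C6-C5 are about equally far along at the transition state of path 4, and path 4 has a synchronicity of 0.93 at the transition state of path 4. For the remaining paths, the calculation gives path 5 a synchronicity of 0.93 at the transition state of path 5 and path 3 a synchronicity of 0.91 at the transition state of path 3. Path 1 comes with a synchronicity of 0.85 at the transition state of path 1, and path 2 with a synchronicity of 0.89 at the transition state of path 2.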